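`C[C@:2](C#N)([C:4]#[CH:5])[OH:8]>>C[C:2](C#N)=[C:4]=[CH:5][OH:8]`

Of the two carbons of the ethynyl group, is the inner one, the one bonded to the carbinol carbon, most negative at the transition state of the three places?

As drawn, the reactant is a tertiary alcohol whose central carbon holds a methyl group, a cyano group, an ethynyl group and the hydroxyl group. The product is an allene with the hydroxyl group at its far end. O8-C5 forms and C2-O8 breaks, and the reacting atoms form a ring of four atoms at the transition state.

In e, and in the order reactant end of the path, transition state, product end, the labelled atoms bear these IAO charges, at B3LYP-D3(BJ)/def2-SVP: C5 -0.19, -0.03, 0.05; C4 -0.05, -0.29, -0.04; C2 0.22, 0.24, -0.03; O8 -0.50, -0.47, -0.45.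

C4 is the inner alkyne carbon, placed between the carbinol carbon C2 and the terminal carbon C5, and it is the middle carbon of the allene in the product. In the calculation, C4 is more negative at the transition state than at either end of the path: by 0.24 e than at the reactant end, by 0.25 e than at the product end.

C5 is the terminal alkyne carbon, which holds a hydrogen in the reactant and also the hydroxyl oxygen O8 in the product. Here the largest shift toward positive charge among the labelled atoms on the way to the transition state is C5's: 0.16 e.

Once more in the order reactant end of the path, transition state, product end, the bonds that change have these Wiberg orders (IAO basis, at B3LYP-D3(BJ)/def2-SVP): O8-C5 0.03, 0.56, 1.07; C2-O8 0.96, 0.59, 0.02; C4-C5 2.88, 2.12, 1.84; C2-C4 1.00, 1.12, 1.82.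

The transition state has a single imaginary frequency of 545i cm-1; of the stretching of the two forming and breaking bonds in that mode O8-C5 makes up the largest share, 55%.

The Wiberg orders of an atom's own changing bonds, summed at the reactant end of the path, then at the transition state, then at the product end: C4 (C4-C5 and C2-C4): 3.88, 3.24, 3.66, with its lowest value at the transition state; C5 (O8-C5 and C4-C5): 2.91, 2.68, 2.91, with its lowest value at the transition state.

Lowest at the transition state, by 0.10 or more against both ends, in 95, neither lowest nor highest by that much in 5, highest in 0: that is how the sum of the orders of an atom's changing bonds stands in every 100 labelled atoms, in the steps computed for this set as this one was, that have two or more such bonds and are more negative at the transition state than at either end of the path; C4 is among the 95 with the lowest sum at the transition state.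

For the passage of the hydroxyl group from C2 to C5 the calculation gives a barrier of 65.5 kcal/mol in electronic energy above the minimum at the reactant end of the path at ωB97M-V/def2-TZVP//B3LYP-D3(BJ)/def2-SVP in the gas phase.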